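`c1cc([C:9]2=[CH:3][C@@H:5]3O[C@H:2]2[CH:7]=[CH:4]3)co1`

Which bonds have to be made and which broken among C2, C3, C4, C5, C7 and C9? Read the labels in the reaction as drawn: `c1cc([C:9]2=[CH:3][C@@H:5]3O[C@H:2]2[CH:7]=[CH:4]3)co1>>[CH:4]#[CH:7].c1cc(-[c:9]2[cH:2]o[cH:5][cH:3]2)co1`. As drawn, from left to right, this step is a retro-Diels-Alder loss of an alkyne from a 7-oxanorbornadiene to a furan.

What is the reactant, then? You have a bicycle with two bridgehead carbons, C2 and C5, and each of them carries one hydrogen. Three bridges span these two atoms. The oxygen is one bridge, bonded to both C2 and C5. The second bridge is the pair C7 and C4, joined by a double bond, with one hydrogen on each carbon. The third bridge is the pair C9 and C3, also joined by a double bond. C3 carries one hydrogen, and C9 carries the one substituent of the bicycle: a furan ring, attached through the carbon next but one to its oxygen. That ring and its link to C9 stand outside the bonds that change.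

Now, what has to go? Two bonds break, C2-C7 and C5-C4, and both tie the unsubstituted bridge to the bridgeheads. What becomes of that bridge? C4-C7 rises to a triple bond, and the pair leaves as ethyne, with one hydrogen on each carbon. And on the other side of the bicycle? C2-C9 gains double-bond character, C3-C5 gains double-bond character, and C9-C3 drops to a single bond. Is any pair of atoms newly joined? No: each of these pairs is already bonded in the reactant, and the oxygen keeps its bonds to C2 and C5. What is new is the five-membered ring of the oxygen, C2, C9, C3 and C5, which is now a furan linked through C9 to the original furan.

Both barriers count from the reactant at its lowest located minimum, at B3LYP-D3(BJ)/def2-SVP, with geometries and harmonic frequencies of that level, as an ideal gas at 298.15 K and 1 atm; in this class one molecule passes through the saddle point. A Gibbs free energy of activation adds to the electronic barrier the changes in zero-point energy, thermal enthalpy and, times minus the temperature, entropy. In electronic energy 38.1 kcal/mol, in free energy 34.0 kcal/mol: this reaction's correction comes to -4.1 kcal/mol. The entropy term alone comes to -1.5 kcal/mol: a single molecule keeps its translation and nearly all its rotation on the way to the saddle point. Over 196 counted reactions of the class: a median of -3.8 kcal/mol, -4.4 kcal/mol to -3.0 kcal/mol for four in five; here it lies inside that range. For a further reaction of the class: its electronic barrier less 3.8 kcal/mol, margin 0.8 kcal/mol: enough in at least four of five counted reactions. 38.1 kcal/mol less 3.8 kcal/mol leaves 34.3 kcal/mol; computed: 34.0 kcal/mol; the gap, 0.3 kcal/mol, lies inside the margin.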